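`C[N:6]([OH:9])[CH:3](C)[CH3:5]`

A: On N6 sit a methyl group and the hydroxyl oxygen O9. Next to it, C3 carries a hydrogen and two methyl groups, and one of those is C5. The reaction as drawn is `C[N:6]([OH:9])[CH:3](C)[CH3:5]>>C[N:6]([CH3:5])[CH:3](C)[OH:9]`.

B: So the hydroxyl group and the methyl group C5 swap places across the bond between C3 and N6?

A: Yes. C5-N6 and C3-O9 form, while C3-C5 and N6-O9 break. At the transition state the reacting atoms form a ring of four atoms.

B: What would one expect from the structures alone?

A: The forecaster reasoned that the weak N6-O9 bond and the lone pairs on O9 should put the oxygen shift in front. The forecaster expected the path to run in two stages around its transition state, oxygen shift then methyl shift.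

B: And the methyl group itself?

A: The forecaster reasoned that a saturated carbon without lone pairs cannot form its new bond until the old one is loosened, so C3-C5 should change before C5-N6.

B: What about the position of the transition state and the height of the barrier?

A: The forecaster reasoned that trading a carbon-carbon bond and a weak nitrogen-oxygen bond for a strong carbon-oxygen bond and a carbon-nitrogen bond should make the step downhill, so the transition state should be early. The barrier should reflect the breaking of a carbon-carbon bond to a methyl group through a four-centre arrangement with scant assistance.

B: Then let us follow the path. What do the energies and bond orders mean here?

A: What follows is electronic energy at B3LYP-D3(BJ)/def2-SVP in the gas phase wherever nothing else is named, with each barrier counted from the minimum at the reactant end of the path. The bond orders are of Wiberg's kind, in the IAO basis.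

B: Where do C3-C5 and N6-O9 stand at the first point we take?

A: 23% into the stretch of the path in which the bonds change, the electronic energy at B3LYP-D3(BJ)/def2-SVP in the gas phase stands at 65.7 kcal/mol above the minimum at the reactant end of the path; C5-N6 is 2.28 Å long (bond order 0.07), C3-O9 is 2.22 Å long (0.04), C3-C5 is 1.89 Å long (0.77), N6-O9 is 1.94 Å long (0.68).

B: Where does the transition state lie?

A: The transition state comes at 46% of the stretch of the path in which the bonds change. For its position, the blind forecast that the transition state would be early does not hold: the four forming and breaking bonds have made 48% of their change in bond order at the transition state, on average: by that measure (under 40% early, over 60% late) it is central; where it lies on the way, in per cent of the stretch, is another measure.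

B: How high is the barrier?

A: The calculation gives a 92.9 kcal/mol barrier in electronic energy above the minimum at the reactant end of the path at ωB97M-V/def2-TZVP//B3LYP-D3(BJ)/def2-SVP in the gas phase. Beside that stands an 88.8 kcal/mol barrier in electronic energy above the minimum at the reactant end of the path at B3LYP-D3(BJ)/def2-SVP in the gas phase. The blind forecast of 60.0 kcal/mol for the barrier in electronic energy above the minimum at the reactant end of the path at B3LYP-D3(BJ)/def2-SVP in the gas phase came out 28.8 kcal/mol too low.

B: Do the bonds change together or one after the other?

A: The blind forecast that C3-C5 would change before C5-N6 along the path holds: along the path C3-C5 changes before C5-N6. For the oxygen, along the path N6-O9 changes before C3-O9.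

B: And the overall shape of the path?

A: The blind forecast that the path would run in two stages does not hold: the path runs in one stage.

B: What do C5-N6 and C3-O9 show beyond the transition state?

A: 96% into the stretch of the path in which the bonds change, the electronic energy at B3LYP-D3(BJ)/def2-SVP in the gas phase stands at 16.7 kcal/mol above the minimum at the reactant end of the path; C5-N6 is 1.79 Å long (bond order 0.91), C3-O9 is 1.65 Å long (0.84), C3-C5 is 2.38 Å long (0.02), N6-O9 is 2.31 Å long (0.04). The point at 96% of that stretch is not the path's end: its energy stands 44.2 kcal/mol above the minimum at the product end of the path. The step comes with a reaction energy of -27.5 kcal/mol in electronic energy between the minima at the two ends of the path at B3LYP-D3(BJ)/def2-SVP in the gas phase.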